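`CCC[C@@H:2]([CH:1]=[CH2:7])[N+:9](C)(C)[O-:6]>>CCC/[CH:2]=[CH:1]/[CH2:7][O:6][N:9](C)C`

`CC(C)[C@H:2]([CH:1]=[CH2:7])[N+:9](C)(C)[O-:6]>>CC(C)/[CH:2]=[CH:1]/[CH2:7][O:6][N:9](C)C`

As drawn, from left to right, either reaction is a [2,3]-Meisenheimer rearrangement of an allylic amine oxide.

The single change between the two structures is the group on C2: the propyl member carries a straight chain of three carbons there, bonded through its terminal carbon, and the isopropyl member carries three carbons bonded through the one that bears two methyl groups. That group is bonded directly to C2, an atom that loses a bond in the reaction. All the other atoms are drawn alike in the two members. Each reactant is an open-chain amine oxide: N9 bears a positive formal charge, two methyl groups and the negatively charged O6, and it is bonded to C2. C2 also carries a vinyl unit, in which C1 is joined by a double bond to the terminal methylene carbon C7. In both members, C7-O6 forms and C2-N9 breaks. C7-C1 drops to a single bond, and C1-C2 rises to a double bond. Each product is an uncharged open chain: N9, with its two methyl groups, is bonded to O6, O6 is bonded to the methylene carbon C7, and C7 is attached to C1 of an alkene drawn E, with the propyl or isopropyl group on C2.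

One set of geometries, from B3LYP-D3(BJ)/def2-SVP, serves both levels; the barriers are given in electronic energy, in the gas phase; both members' barriers are counted from the reactant at its lowest located minimum; two barriers that lie 1.0 kcal/mol or less apart count as too close to call. The propyl member's barrier stands at 10.5 kcal/mol and the isopropyl member's at 10.8 kcal/mol at B3LYP-D3(BJ)/def2-SVP: 0.3 kcal/mol apart, and so too close to call. At B3LYP-D3(BJ)/def2-TZVP the calculation gives 13.0 kcal/mol for the propyl member and 11.6 kcal/mol for the isopropyl member: the isopropyl member has the lower barrier, by 1.4 kcal/mol. The barriers move by +2.5 kcal/mol for the propyl member and by +0.8 kcal/mol for the isopropyl member between B3LYP-D3(BJ)/def2-SVP and B3LYP-D3(BJ)/def2-TZVP; the isopropyl member's barrier less the propyl member's makes a gap of +0.3 kcal/mol before the change and of -1.4 kcal/mol after, a move of 1.7 kcal/mol. Taking the counted pairs of the class together, 128 pairs of 81 reactions, barriers move by 2.4 kcal/mol in the median, gaps by 0.5 kcal/mol, each taken without its sign; in eight of ten pairs the gap moves by 1.2 kcal/mol at most; taken over the 64 pairs whose gap is called at B3LYP-D3(BJ)/def2-SVP: the same order at B3LYP-D3(BJ)/def2-TZVP in 55, the other order in none, too close to call in 9; this pair is among those counted. Should a further pair of this class come up, the gap at B3LYP-D3(BJ)/def2-SVP carries over to B3LYP-D3(BJ)/def2-TZVP as it is, within 1.2 kcal/mol in eight cases of ten; the barriers themselves move at least twice as far: 2.4 kcal/mol in the median against 0.5 kcal/mol; these numbers are on the change of level alone, not on how true either level is. For this pair the gap's move is 1.7 kcal/mol: beyond the 1.2 kcal/mol that covers eight cases of ten; too close to call at B3LYP-D3(BJ)/def2-SVP, the pair's order is called at B3LYP-D3(BJ)/def2-TZVP: the isopropyl member has the lower barrier.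

How often such an estimate holds was counted on some computed cases of the class; for further cases it may hold less often.

With the geometries unchanged, a better level, ωB97M-V/def2-TZVP, gives barriers of 21.1 kcal/mol for the propyl member and 20.1 kcal/mol for the isopropyl member.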